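`C[N+:5](=[CH2:9])[N-:3]C(=O)C(F)(F)F.CC(=O)[C:1]#[CH:2]`

Two bonds have to be made here, C9-C2 and N3-C1, and none is drawn as breaking outright. The reaction as drawn is `C[N+:5](=[CH2:9])[N-:3]C(=O)C(F)(F)F.CC(=O)[C:1]#[CH:2]>>CC(=O)[C:1]1=[CH:2][CH2:9][N:5](C)[N:3]1C(=O)C(F)(F)F`. On the left, N5 carries a methyl group and a formal positive charge, and it is double-bonded to the methylene carbon C9. Next to it sits N3, with a formal negative charge and a trifluoroacetyl group. The partner is a terminal alkyne: C1 carries an acetyl group and C2 carries the hydrogen. Reading across to the right-hand side, C9 ends up bonded to C2 and N3 ends up bonded to C1. C9-N5 drops to a single bond, and the triple bond C2-C1 ends up as a double bond. The acetyl group stays on C1, the trifluoroacetyl group stays on N3 and the methyl group stays on N5. The drawn product holds a five-membered ring with its two nitrogens side by side.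

The step drawn here, read from left to right, is a 1,3-dipolar cycloaddition of an azomethine imine to an alkyne.

As a bench chemist I want three things from the calculation: how high the climb is, where its top sits on the path, and how the two new bonds share the work. For the numbers that come, unless something else is named, barriers are counted from the complex of the two partners and given in electronic energy, in the gas phase, at B3LYP-D3(BJ)/def2-SVP. For reading the bonds, charges are IAO charges and bond orders are Wiberg bond orders in the IAO basis.

Where does the transition state lie? The transition state lies at 31% of the stretch of the path in which the bonds change. The atoms to watch are C9 with C2 and N3 with C1: the point at 31% of the stretch of the path in which the bonds change has an electronic energy at B3LYP-D3(BJ)/def2-SVP in the gas phase of 9.1 kcal/mol above the complex of the two partners, with 2.21 Å for C9-C2 (bond order 0.31), 2.42 Å for N3-C1 (0.18). For the climb itself, the calculation gives a barrier of 9.1 kcal/mol at B3LYP-D3(BJ)/def2-SVP in the gas phase, in electronic energy, above the complex of the two partners. Beside it stands a barrier of 12.4 kcal/mol at ωB97M-V/def2-TZVP//B3LYP-D3(BJ)/def2-SVP in the gas phase, in electronic energy, above the complex of the two partners.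

How far have the two forming bonds come at the transition state? At the transition state the two forming bonds stand, on average, at 24% of their change in bond order; under 40% counts as early and over 60% as late, so it is early; the per cent of the stretch measures something else, the place on the way.

Do C9-C2 and N3-C1 change together, or one after the other? Along the path N3-C1 lags behind C9-C2.

Where along the way does each of them pass its midpoint? C9-C2 is half changed at 41% of the stretch of the path in which the bonds change, and N3-C1 is half changed at 62% of that stretch. The path has a single stage.

The same four atoms, C9, C2, N3 and C1, are the ones to read again: the point at 100% of the stretch of the path in which the bonds change has an electronic energy at B3LYP-D3(BJ)/def2-SVP in the gas phase of 44.0 kcal/mol below the complex of the two partners, with 1.53 Å for C9-C2 (bond order 0.99), 1.52 Å for N3-C1 (0.93). The path goes on beyond the point at 100% of that stretch: the energy there is still 15.1 kcal/mol above the minimum at the product end of the path. The step carries a -59.1 kcal/mol reaction energy at B3LYP-D3(BJ)/def2-SVP in the gas phase, in electronic energy, between the minima at the two ends of the path.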